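Take the two dienes as drawn, `[CH2:7]=[CH:8][C:5](=[CH2:2])C` and `[CH2:7]=[CH:8][C:5](=[CH2:2])F`, each meeting the same partner, `O=C1C=CC(=O)[C:6](Cl)=[CH:9]1`. What sits on the reacting atoms? On the partner, C6 carries the chlorine and C9 carries a hydrogen. On the diene, the methyl group of one member and the fluorine of the other stand on C5. Where is that relative to the bonds that form? C2-C9 and C7-C6 are the two new bonds, so C5 gains no new neighbour of its own; it sits right next to the terminus C2. C8-C5 rises to a double bond, while C7-C8, C5-C2 and C6-C9 each drop to a single bond, and a ring of six atoms closes in the product.

What would you guess from this alone? The forecaster reasoned that a methyl group on C5 should raise the diene's occupied frontier orbital. It thought the coefficient on C2 would grow as well, and that charge transfer at the transition state would be stronger. The forecaster argued that fluorine on C5 would pull that orbital down by inductive withdrawal, and that this pull would outweigh the push from its lone pairs. It concluded that the methyl member would have the lower barrier, and it judged how wide the gap would be.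

Unless something else is named, an energy here is an electronic energy at ωB97M-V/def2-TZVP on geometries from B3LYP-D3(BJ)/def2-SVP in the gas phase, and a barrier is counted from the separated molecules. On direction, the blind forecast that the methyl member would have the lower barrier holds: the barrier in electronic energy above the separated molecules at ωB97M-V/def2-TZVP//B3LYP-D3(BJ)/def2-SVP in the gas phase for the fluoro member, 18.8 kcal/mol, is higher than that for the methyl member, 16.9 kcal/mol. As for the size of the gap, the blind forecast of 2.0 kcal/mol for the gap by which the methyl member would lie below the other, both barriers taken in electronic energy above the separated molecules at ωB97M-V/def2-TZVP//B3LYP-D3(BJ)/def2-SVP in the gas phase, came out 0.1 kcal/mol too large, which counts as a hit. Computed side by side, the barrier in electronic energy above the separated molecules at ωB97M-V/def2-TZVP//B3LYP-D3(BJ)/def2-SVP in the gas phase of the methyl member lies 1.9 kcal/mol below that of the fluoro member.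

What do the two exo transition states tell you? Turn to them with the terms fixed: by bond order is meant the Wiberg bond order in the IAO basis, by charge the IAO charge, at B3LYP-D3(BJ)/def2-SVP. The transition state is early in both members. Which new bond do you ask about now? Take C2-C9, the bond at the carbon beside the changed group. For the methyl member, C2-C9 is further along than C7-C6 at the transition state of the methyl member.

Now set the members against each other at the reacting atoms. The two members are about the same in the share of its change in bond order that C7-C6 has made, the share of its change in bond order that C2-C9 has made, the charge on C7, the charge on C6 and the charge on C9, all at the transition state. And where does the step end, at `CC1=CC[C@]2(Cl)C(=O)C=CC(=O)[C@@H]2C1` and `O=C1C=CC(=O)[C@@]2(Cl)CC=C(F)C[C@@H]12`? The reaction energy in electronic energy between the separate, relaxed molecules of the two sides at ωB97M-V/def2-TZVP//B3LYP-D3(BJ)/def2-SVP in the gas phase for the methyl member, -46.6 kcal/mol, is lower than that for the fluoro member, -45.1 kcal/mol.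

One atom remains, C2, next to C5. The optimised structures set the members apart on this atom: the charge on C2 at the transition state of the fluoro member, -0.28 e, is more negative than that at the transition state of the methyl member, -0.24 e. Does this charge go along with the barrier here?

In this pair the lower barrier in electronic energy above the separated molecules at ωB97M-V/def2-TZVP//B3LYP-D3(BJ)/def2-SVP in the gas phase goes with the less negative charge on C2 at the transition state.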